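Question: for the exchange `[H]/N=C\[C:6](=N\[H])[CH2:9]C.[NH3:7]>>C[CH3:9].[H]/N=C\[C:6](=N\[H])[NH2:7]`, how high is the barrier, how long are the two breaking bonds at the saddle point, and where between the two sides does the transition state stand?

The forecaster thought at once of a four-centre exchange of sigma bonds. As drawn, the reactants are `[H]/N=C\[C:6](=N\[H])[CH2:9]C` and ammonia, `[NH3:7]`. C6 carries an imine nitrogen, a neighbouring imine carbon and the ethyl group through C9. Between reactants and products, C6-N7 forms and C9-H7 forms, while H7-N7 breaks and C9-C6 breaks. The products are ethane, `C[CH3:9]`, and `[H]/N=C\[C:6](=N\[H])[NH2:7]`. The four reacting atoms C6, N7, H7 and C9 make up a ring of four at the transition state.

The forecaster reasoned that an alkyl group is a very poor leaving group. It could depart, the forecaster argued, only if it received the proton from nitrogen as it went. The forecaster judged the breaking of a carbon-carbon sigma bond with proton delivery to a saturated carbon to be inherently costly. It reasoned that nothing nearby would stabilise carbanion character at C9, since that carbon carries only a methyl group. The forecaster thought that the two imine groups would make C6 somewhat electrophilic and might take up some charge as N7 attaches, which should ease the cost a little. A very high barrier was therefore expected.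

For the geometry, the forecaster pictured the C9-C6 bond as strongly stretched, with the ethyl carbon expected to be almost detached and carbanion-like. The proton H7 was expected to be in flight but still closer to nitrogen than to carbon, so that H7-N7 should be stretched beyond its value in ammonia. The forecaster reasoned that the heavy-atom bond would be well broken while the hydrogen transfer would be only partly advanced. The forecaster judged from this balance, and from an energy release expected to be limited, that the transition state would be central.

The RGD1 data set gives the saddle point and the energies: electronic energies at B3LYP-D3/TZVP in the gas phase, each side as the set optimised it, each molecule on its own. Ours, on the set's geometries, are the bond orders (Wiberg, IAO basis) and the IAO charges, at B3LYP-D3(BJ)/def2-SVP. The set assigned the saddle point to this reaction with a trained classifier, and it reports no path followed from it at a DFT level.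

Take the geometry of the four-membered ring, beginning with the carbon-carbon bond that breaks. The optimised saddle point has a C9-C6 distance of 2.36 Å at the transition state, which goes with a bond order of 0.26 for C9-C6. On this distance, the forecast of 2.10 Å for C9-C6 is 0.26 Å shorter than the calculated value.

The other breaking bond ties the hydrogen to nitrogen. Here the saddle point shows an H7-N7 distance of 1.10 Å and a bond order of 0.66 for H7-N7. The forecast of 1.25 Å for H7-N7 is 0.15 Å longer than the calculated value and counts as a hit.

The two forming bonds complete the ring. The structure has a C6-N7 distance of 1.55 Å and a C9-H7 distance of 1.76 Å. In bond orders, the bond order of C6-N7 at the transition state, 0.82, is larger than that of C9-H7, 0.17.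

Next comes the share of its change that each bond has made. For the two bonds at C6: C9-C6 has made 73% of its change in bond order at the transition state, and C6-N7 has made 70% of its change in bond order. For the two bonds at H7: H7-N7 has made 30% of its change in bond order, and C9-H7 has made 18% of its change in bond order. Across the ring, on average the four forming and breaking bonds stand at 48% of their change in bond order. The spread among the four is expressed by a synchronicity of 0.67 at the transition state. As to where the saddle point stands between the two sides, the blind forecast that the transition state would be central holds: the transition state is central.

The energies remain. The balance of the two sides is a reaction energy that comes to -5.3 kcal/mol. For the way back the data set has a reverse barrier above the separate products that comes to 84.9 kcal/mol. In the forward direction the calculation finds a 79.6 kcal/mol barrier above the separate reactants. For this height, the blind forecast of 80.0 kcal/mol for the barrier lies 0.4 kcal/mol over the calculated value and counts as a hit.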